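`F[CH2:4][C:3][Cl:1]`

The bond to make is H4-C3, the bond to break is H4-C4, and you can read both off the reaction as drawn: `F[CH2:4][C:3][Cl:1]>>F/[CH:4]=[CH:3]/[Cl:1]`. The step drawn here, read from left to right, is a 1,2-shift of hydrogen in a singlet carbene. What do you have on the left? The reactant `F[CH2:4][C:3][Cl:1]` is a chain of two carbon atoms, C3 and C4, with a halogen on each of them. Which carbon is the carbene carbon? It is C3: as drawn, it has two neighbours, the chlorine Cl1 and C4, and it bears no hydrogen. And C4? That is a saturated carbon with four neighbours: C3, the fluorine, H4 and a second hydrogen. Take a moment to count the atoms on each side of the arrow. You find two carbons, two hydrogens, one fluorine and one chlorine on the left, and the same set on the right, with one molecule on each side. Nothing enters the step from outside. Which of the two hydrogens on C4 takes part? The drawing does not tell them apart: the one that moves is called H4. H4-C4 breaks, H4-C3 forms, and C4-C3 rises to a double bond. What stays as it was? The chlorine stays on C3, and the fluorine and the second hydrogen stay on C4. What is new in the product `F/[CH:4]=[CH:3]/[Cl:1]`? The new bonds are the double bond between C3 and C4 and the bond from C3 to H4: C3 now bears Cl1 and the former H4, C4 bears the fluorine and one hydrogen, and as drawn the fluorine and the chlorine stand on opposite sides of the double bond. Both barriers count from the reactant at its lowest located minimum, at B3LYP-D3(BJ)/def2-SVP, with geometries and harmonic frequencies of that level, as an ideal gas at 298.15 K and 1 atm; in this class one molecule passes through the saddle point. Added here are the changes in zero-point energy and thermal enthalpy and the entropy term, which is minus the temperature times the change in entropy. A correction of -1.7 kcal/mol leads from 13.1 kcal/mol in electronic energy to 11.4 kcal/mol in free energy. 117 reactions of the class are counted: their median correction is -1.6 kcal/mol, and four of five run from -2.6 kcal/mol to -0.8 kcal/mol; here it lies inside that range. Taking 1.6 kcal/mol off the electronic barrier of each of these reactions gave the one in free energy to within 1.0 kcal/mol in at least four cases in five: the margin to keep. 13.1 kcal/mol less 1.6 kcal/mol leaves 11.5 kcal/mol; computed: 11.4 kcal/mol; the gap, 0.1 kcal/mol, lies inside the margin.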